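Student: How high is the barrier for turning `C=[CH:5][C:2]1(N)[O:1][CH:8]1[CH:7]=[C:3]=O` into `C=CC(=O)/C=C\C(N)=O`, and how does the number depend on the level that is named with it?

Tutor: Start with the bonds. C3-C5 forms. C2-C5 breaks, and C8-O1 breaks as well. Read that on the labelled reaction, `C=[CH:5][C:2]1(N)[O:1][CH:8]1[CH:7]=[C:3]=O>>C=[CH:5][C:3](=O)/[CH:7]=[CH:8]\[C:2](N)=[O:1]`. In the starting molecule C2, O1 and C8 make up a ring of three atoms; C2 also carries the amino group and the vinyl group, whose inner carbon is C5. C8 carries C7, and C7 is doubly bonded to the ketene carbon C3. So the vinyl group leaves C2 and arrives at C3, while the small ring opens at C8-O1. What is left adjusts around these changes: C2-O1 rises to a double bond, which gives the amide group of the product; C8-C7 rises to a double bond; C3-C7 drops to a single bond. At the saddle point the reacting atoms form a ring of six atoms.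

The saddle point and the minima on both sides of it were optimised at B3LYP-D3(BJ)/def2-SVP in the gas phase, and each further level is a single point on those geometries. Two questions are then open. What does going to each of the other levels do to the barrier? And how high is the barrier at each of them?

A convention comes before any energy: barriers are counted from the minimum at the reactant end of the path; unless something else is named they are given in electronic energy, in the gas phase, at B3LYP-D3(BJ)/def2-SVP.

Now the shifts, one level after the other. Set against B3LYP-D3(BJ)/def2-SVP, M06-2X/def2-TZVP//B3LYP-D3(BJ)/def2-SVP raises the barrier, counted from the minimum at the reactant end of the path, by 11.7 kcal/mol, both in electronic energy in the gas phase. For the remaining level, set against B3LYP-D3(BJ)/def2-SVP, ωB97M-V/def2-TZVP//B3LYP-D3(BJ)/def2-SVP raises the barrier, counted from the minimum at the reactant end of the path, by 8.1 kcal/mol, both in electronic energy in the gas phase.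

Next the barriers themselves, in the same order of levels: with the saddle point and the minima on both sides kept as optimised at B3LYP-D3(BJ)/def2-SVP, the barrier in electronic energy above the minimum at the reactant end of the path in the gas phase comes to 37.8 kcal/mol at B3LYP-D3(BJ)/def2-SVP, 49.5 kcal/mol at M06-2X/def2-TZVP and 45.9 kcal/mol at ωB97M-V/def2-TZVP.

You also want to know where the path ends. For the geometry's own level the calculation gives a reaction energy of -40.2 kcal/mol in electronic energy between the minima at the two ends of the path at B3LYP-D3(BJ)/def2-SVP in the gas phase. The first single point yields a reaction energy of -33.1 kcal/mol in electronic energy between the minima at the two ends of the path at M06-2X/def2-TZVP//B3LYP-D3(BJ)/def2-SVP in the gas phase. The other one comes to a reaction energy of -35.6 kcal/mol in electronic energy between the minima at the two ends of the path at ωB97M-V/def2-TZVP//B3LYP-D3(BJ)/def2-SVP in the gas phase.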